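Start with the drawing: `CS/[CH:2]=[CH:5]/[CH:4]=[CH2:7].C1COC([CH:9]=[O:1])O1>>CS[C@@H:2]1[CH:5]=[CH:4][CH2:7][O:1][C@H:9]1C1OCCO1`. C2 carries the methylthio group, so sulfur sits directly on a reacting carbon. C5 and C4 are the two inner carbons of the chain, and C7 is a methylene end with no group on it. In the other molecule, C9 is the aldehyde carbon, with O1 as its oxygen. C9 also bears a five-membered ring holding two oxygens, attached through the ring carbon between them.

C2-C9 forms and C7-O1 forms, two new bonds. C9-O1 drops to a single bond. C2-C5 drops to a single bond, C4-C7 drops to a single bond, and C5-C4 rises to a double bond. C2, C5, C4, C7, O1 and C9 then make up a six-membered ring in the product, with the methylthio group and the two-oxygen ring on neighbouring ring atoms.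

As drawn, from left to right, this step is a hetero-Diels-Alder reaction of a diene with a heterodienophile.

The saddle point and the minima on both sides were optimised at B3LYP-D3(BJ)/def2-SVP. At the saddle point the reacting atoms form a ring of six atoms, and the shape is exo. Every other level below is a single point on those geometries.

Open questions for later me: how high is the barrier, how much energy separates the two sides, and how far do both numbers differ from level to level?

Unless the sentence names something else, read every energy as electronic energy at B3LYP-D3(BJ)/def2-SVP in the gas phase and every barrier as measured from the separated molecules. For the geometry's own level, the calculation gives a barrier that comes to 13.4 kcal/mol in electronic energy above the separated molecules at B3LYP-D3(BJ)/def2-SVP in the gas phase. Across the whole step it has a -30.6 kcal/mol reaction energy in electronic energy between the separate, relaxed molecules of the two sides at B3LYP-D3(BJ)/def2-SVP in the gas phase.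

Now the single points, one functional after another. Take B3LYP/6-31G(d) next. Here the step has a barrier that comes to 24.2 kcal/mol in electronic energy above the separated molecules at B3LYP/6-31G(d)//B3LYP-D3(BJ)/def2-SVP in the gas phase. For the two sides this level's entry is a -20.5 kcal/mol reaction energy in electronic energy between the separate, relaxed molecules of the two sides at B3LYP/6-31G(d)//B3LYP-D3(BJ)/def2-SVP in the gas phase. Against the geometry's own level, going from B3LYP-D3(BJ)/def2-SVP to B3LYP/6-31G(d)//B3LYP-D3(BJ)/def2-SVP, in electronic energy in the gas phase, raises the barrier, counted from the separated molecules, by 10.8 kcal/mol.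

The basis set stays the same for M06-2X/6-31G(d). This single point yields a barrier that comes to 15.6 kcal/mol in electronic energy above the separated molecules at M06-2X/6-31G(d)//B3LYP-D3(BJ)/def2-SVP in the gas phase. Its figure for the two sides is a -37.4 kcal/mol reaction energy in electronic energy between the separate, relaxed molecules of the two sides at M06-2X/6-31G(d)//B3LYP-D3(BJ)/def2-SVP in the gas phase. The shift: going from B3LYP-D3(BJ)/def2-SVP to M06-2X/6-31G(d)//B3LYP-D3(BJ)/def2-SVP, in electronic energy in the gas phase, raises the barrier, counted from the separated molecules, by 2.2 kcal/mol.

Then the basis set changes, at M06-2X/def2-TZVP. That single point yields a barrier that comes to 20.5 kcal/mol in electronic energy above the separated molecules at M06-2X/def2-TZVP//B3LYP-D3(BJ)/def2-SVP in the gas phase. For the two sides it has a -30.5 kcal/mol reaction energy in electronic energy between the separate, relaxed molecules of the two sides at M06-2X/def2-TZVP//B3LYP-D3(BJ)/def2-SVP in the gas phase. Here, going from B3LYP-D3(BJ)/def2-SVP to M06-2X/def2-TZVP//B3LYP-D3(BJ)/def2-SVP, in electronic energy in the gas phase, raises the barrier, counted from the separated molecules, by 7.1 kcal/mol.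

One level remains, ωB97X-D/def2-TZVP. The step comes out with a barrier that comes to 23.2 kcal/mol in electronic energy above the separated molecules at ωB97X-D/def2-TZVP//B3LYP-D3(BJ)/def2-SVP in the gas phase. Its two sides are separated by a -27.7 kcal/mol reaction energy in electronic energy between the separate, relaxed molecules of the two sides at ωB97X-D/def2-TZVP//B3LYP-D3(BJ)/def2-SVP in the gas phase. Finally, going from B3LYP-D3(BJ)/def2-SVP to ωB97X-D/def2-TZVP//B3LYP-D3(BJ)/def2-SVP, in electronic energy in the gas phase, raises the barrier, counted from the separated molecules, by 9.8 kcal/mol.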